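`C[c:1]1[cH:5][cH:7]c(=O)o[cH:2]1.c1ccc([C:8]#[CH:9])nc1`

The bonds at issue are C7-C8 and C2-C9, which have to be made, and C5-C1, C7-C5, C1-C2 and C8-C9, which change their order, all labelled in the reaction as drawn: `C[c:1]1[cH:5][cH:7]c(=O)o[cH:2]1.c1ccc([C:8]#[CH:9])nc1>>C[C:1]1=[CH:5][C@H:7]2C(=O)O[C@@H:2]1[CH:9]=[C:8]2c1ccccn1`. The step drawn here, read from left to right, is a Diels-Alder reaction of a 2-pyrone with an alkyne. One reactant, `C[c:1]1[cH:5][cH:7]c(=O)o[cH:2]1`, is a six-membered ring of five carbons and one oxygen. The ring oxygen is bonded on one side to the carbonyl carbon and on the other to C2. The carbonyl carbon is bonded to C7, and the ring runs on from C7 through C5 and C1 back to C2. C2, C5 and C7 each bear a hydrogen, and C1 bears a methyl group. Written with localised bonds, the ring has its double bonds at C1-C2 and C7-C5, with the single bond C5-C1 between them, and these four carbons make up the diene. The other reactant, `[CH:9]#[C:8]c1ccccn1`, is a terminal alkyne: C9 bears a hydrogen, and C8 bears a pyridine ring, attached through the ring carbon next to the nitrogen. C7, the diene end beside the carbonyl carbon, is joined to C8, and C7-C8 forms. C2, the diene end beside the ring oxygen, is joined to C9, and C2-C9 forms. C1-C2 and C7-C5 each drop to a single bond, C5-C1 rises to a double bond, and C8-C9 drops from a triple to a double bond. No bond breaks outright, and nothing leaves. In the product, `C[C:1]1=[CH:5][C@H:7]2C(=O)O[C@@H:2]1[CH:9]=[C:8]2c1ccccn1`, C7 and C2 are bridgehead carbons, each bearing a hydrogen and linked by three bridges: the new alkene C8-C9, the alkene C5-C1, and the intact ester group. Electronic energies in the gas phase, barriers from the separated molecules; both levels on geometries from B3LYP-D3(BJ)/def2-SVP. This step's barrier is 21.3 kcal/mol at M06-2X/def2-TZVP and 20.9 kcal/mol at ωB97M-V/def2-TZVP: it moves by -0.4 kcal/mol. The class's own record, 30 steps computed alike: a median move of -0.6 kcal/mol, eight of ten from -1.0 kcal/mol to -0.2 kcal/mol: this step lies inside that span. For a next step of this class computed alike: add the class's median to the barrier at M06-2X/def2-TZVP and allow for 0.4 kcal/mol: in eight of ten or more of these steps the sum lay that near the barrier at ωB97M-V/def2-TZVP. For this step the sum is 20.7 kcal/mol and the barrier at ωB97M-V/def2-TZVP 20.9 kcal/mol: 0.2 kcal/mol apart, within the allowance; with nothing added the two barriers lie 0.4 kcal/mol apart; this step is itself among the 30 steps counted.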